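The question: what barrier and what transition-state bond lengths belong to the step `NCc1n(CC(N2CCN(c3ccc(Cl)c(c3)OC)CC2)=O)nc(C(F)(F)F)[c:1]1[Cl:4].[n-:3]1nccc1>>COc1cc(N2CCN(CC2)C(=O)Cn2c([c:1](-[n:3]3nccc3)c(n2)C(F)(F)F)CN)ccc1Cl.[Cl-:4]`?

The forecaster could see the structures, the bonds that change, the level and the medium, and it could see no number of the calculation. In the drawn reactants, C1 bears Cl4 and N3 carries the formal negative charge of the pyrazolide. C1-N3 forms and C1-Cl4 breaks. The change drawn is an attack by an anion on an aromatic carbon that bears a halogen.

The forecaster judged C1 a poor site for attack by an anion. It expected help from the neighbouring trifluoromethyl group, and it expected no such help from the aminomethyl group. The forecaster reasoned that the pyrazolide would be a fairly weak nucleophile because its charge was shared over two nitrogens. The forecaster also thought that the two partners would bind each other well, and that part of this binding would be lost at the saddle point. That loss should add to the barrier. The forecaster inferred its figure for the barrier from these points. The forecaster pictured a late transition state because the ring was poorly activated. For C1-N3 it expected a well-developed bond that would be longer than a normal single bond. For C1-Cl4 it expected a clear stretch as chloride began to leave.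

Behind the energies and geometries stands OrbMol v2 (a neural network potential). Energies are gas-phase electronic energy, measured from the two partners' complex, save where noted. The charges and the Wiberg bond orders were taken from GFN2-xTB.

For the height of the step, the calculation arrives at a 31.5 kcal/mol barrier. The blind guess of 30.0 kcal/mol for the barrier lies 1.5 kcal/mol under the calculated value. Across the whole step there is a -27.4 kcal/mol reaction energy, between the two end minima, the products staying together as one complex. On charge, the substrate has taken up charge at the transition state, and the pyrazolide has given up charge at the transition state. The path was traced from one initial conformer.

Now the new bond, where the saddle point shows C1-N3 of length 1.84 Å in the transition state. The forecast of 1.80 Å for C1-N3 is 0.04 Å shorter than the calculated value. The saddle point also has a bond order of 0.47 for C1-N3. The optimised product has C1-N3 at 1.41 Å at the path's product end.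

The bond to chlorine comes next, and the optimised reactant has C1-Cl4 at 1.71 Å at the reactant end. The saddle point has a bond order of 0.83 for C1-Cl4 at the saddle and C1-Cl4 measuring 1.85 Å in the transition state. The forecast of 2.15 Å for C1-Cl4 is 0.30 Å longer than the calculated value. By these lengths and bond orders, the transition state lies earlier than the forecaster pictured. The potential stands in for ωB97M-V in def2-TZVPD. One shift fitted to DFT on similar steps lowered the energy of the saddle point by three tenths of a kcal/mol.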